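Look at the two molecules with me, with nothing but the drawings to go on. The forecaster pictured the nitrogen of the small imine attacking the formyl carbon while the formyl hydrogen moved over as a hydride to the imine carbon. It reasoned that the formyl bond to hydrogen should be hard to give up. The forecaster judged that a hydride squeezed through so small a ring would have to pay for it, and that the barrier should reflect this. It thought that the nucleophilic nitrogen and the carbonyl carbon would ease the way for the new bond to nitrogen. The forecaster argued that the hydride transfer would be the hardest part of the event, and that the hydrogen should therefore sit roughly midway between its two carbons at the saddle point. From that it concluded that the transition state would be central.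

Now let us name things properly. In what follows, partner A is `C=N[CH:1]=O`, which bears C1 and H1, and partner B is `[CH2:8]=[NH:9]`, which bears C8 and N9. Written out with its labels, the step is `[NH:9]=[CH2:8].C=N[CH:1]=O>>C=N[C:1](=O)[NH:9][CH3:8]`. What must happen, going by the drawings alone? C1-H1 breaks. N9-C1 forms. C8-H1 forms. The double bond C8-N9 drops to a single bond. The atoms C1, H1, C8 and N9 are the ones that react, and they close a ring of four atoms at the transition state. You end with `C=NC(=O)NC`.

Where does the hydrogen sit at the saddle point? Start with the bond it is leaving. The optimised structures have C1-H1 at 1.11 Å at the reactant end of the path, and then C1-H1 at 1.30 Å at the transition state. On that length, the forecast of 1.30 Å for C1-H1 came out exactly right, which counts as a hit. Then turn to the carbon that receives the hydrogen. There the calculation finds C8-H1 at 1.66 Å, to be set beside C8-H1 at 1.10 Å at the product end of the path. The blind forecast of 1.50 Å for C8-H1 at the transition state came out 0.16 Å too short.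

How far have the bonds come by then? You need a convention before you can ask that: charges are IAO charges and bond orders are Wiberg bond orders in the IAO basis, at B3LYP-D3(BJ)/def2-SVP. With it in hand, take the bonds one at a time. For the bond to nitrogen, N9-C1 has made 52% of its change in bond order at the transition state. For the bond that the hydrogen leaves, C1-H1 has made 37% of its change in bond order. For the bond that it makes, C8-H1 has made 25% of its change in bond order. Across the set, the three forming and breaking bonds have made 38% of their change in bond order on average. As to where that puts the saddle point on the path, the blind forecast that the transition state would be central does not hold: this is an early transition state.

What does it cost to get there? Here a second convention comes in: unless something else is named, an energy here is an electronic energy at ωB97M-V/def2-TZVP on geometries from B3LYP-D3(BJ)/def2-SVP in the gas phase, and a barrier is counted from the complex of the two partners. You can look at each molecule by itself to begin with. Bending the formyl compound takes 34.6 kcal/mol of electronic energy to distort partner A into its transition-state shape at B3LYP-D3(BJ)/def2-SVP in the gas phase. The small imine needs 6.0 kcal/mol of electronic energy to distort partner B into its transition-state shape at B3LYP-D3(BJ)/def2-SVP in the gas phase. Beside these stands an electronic interaction energy of 12.4 kcal/mol between the two distorted partners at the transition state at B3LYP-D3(BJ)/def2-SVP in the gas phase. And how high is the climb itself? The computed path has a barrier in electronic energy above the complex of the two partners at ωB97M-V/def2-TZVP//B3LYP-D3(BJ)/def2-SVP in the gas phase that comes to 60.2 kcal/mol. Set against this number, the blind forecast of 35.0 kcal/mol for the barrier in electronic energy above the complex of the two partners at ωB97M-V/def2-TZVP//B3LYP-D3(BJ)/def2-SVP in the gas phase came out 25.2 kcal/mol too low.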